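Let us begin with what the forecaster could see. It could see the structures and the bonds that change, and it could read no energy, no length and no charge from the calculation. We put the step on the board as drawn: `CC(=O)N(C)[CH2:9][C:3]([N-:6][O:1][C:2](C)=O)=[O:7]>>C[C:2](=O)[O-:1].CC(=O)N(C)[CH2:9][N:6]=[C:3]=[O:7]`.

As drawn, from left to right, this step is a Lossen rearrangement of an O-acyl hydroxamate anion to an isocyanate and a carboxylate ion.

Before anything else, let us read the labels on the left-hand side. N6 carries the formal negative charge and has two neighbours, C3 and O1. O1 links N6 to the carbonyl carbon C2. C3 bears O7 and the methylene carbon C9, and C9 is bonded to an amide nitrogen, which also holds a methyl group and an acetyl group. Now the right-hand side. C9 is bonded to N6, C3 stands between N6 and O7 in the isocyanate, and O1 has gone off with C2 in the carboxylate ion. One bond forms and two break: C9-N6 forms, while C9-C3 and N6-O1 break. C3-N6 rises to a double bond.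

Let us go through the forecaster's reasoning on the board. The forecaster pictured one motion in which C9 would slide from C3 to N6, and it expected the carboxylate ion to leave in that same motion. It reasoned that a carboxylate ion should be a good leaving group. It reasoned that the lone pair of the amide nitrogen should help the migrating carbon and that this should ease the barrier. The forecaster judged that breaking up the starting anion would cost some energy, since its charge should be spread over N6, C3 and O7. From that balance the forecaster inferred a value for the barrier. The forecaster expected C9-N6 to be still long at the transition state. It reasoned that N6-O1 should be clearly stretched but short of full separation, because an electrophilic nitrogen would have to form to invite the migration. The forecaster judged that bond making and bond breaking would have come equally far, and it concluded that the transition state would be central.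

Let us now turn to the calculation, and take the energy of the climb to begin with. Barriers are counted from the reactant at its lowest located minimum; unless something else is named they are given in electronic energy, in a conductor-like polarizable continuum model of water, at ωB97X-D/def2-TZVP//B3LYP-D3(BJ)/ma-def2-SVP (with p functions on hydrogen); the geometries were optimised in that medium too. With that agreed, the barrier in electronic energy above the reactant at its lowest located minimum in a conductor-like polarizable continuum model of water, always with the saddle point and the minima on both sides as optimised at B3LYP-D3(BJ)/ma-def2-SVP (with p functions on hydrogen), comes to 26.0 kcal/mol at B3LYP-D3(BJ)/ma-def2-SVP (with p functions on hydrogen), 23.0 kcal/mol at B3LYP-D3(BJ)/def2-TZVP, 32.0 kcal/mol at M06-2X/def2-TZVP, 31.1 kcal/mol at ωB97M-V/def2-TZVP and 29.9 kcal/mol at ωB97X-D/def2-TZVP. The blind forecast of 23.0 kcal/mol for the barrier in electronic energy above the reactant at its lowest located minimum at ωB97X-D/def2-TZVP//B3LYP-D3(BJ)/ma-def2-SVP (with p functions on hydrogen) in a conductor-like polarizable continuum model of water was 6.9 kcal/mol too low.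

The step as a whole comes out with a reaction energy of -28.5 kcal/mol in electronic energy between the separate, relaxed molecules of the two sides at ωB97X-D/def2-TZVP//B3LYP-D3(BJ)/ma-def2-SVP (with p functions on hydrogen) in a conductor-like polarizable continuum model of water. The continuum also has its entry on the board, and going from the gas phase to a conductor-like polarizable continuum model of water at B3LYP-D3(BJ)/ma-def2-SVP (with p functions on hydrogen), both on the geometries optimised in a conductor-like polarizable continuum model of water, in electronic energy, lowers the barrier, counted from the reactant at its lowest located minimum, by 3.8 kcal/mol. A second medium goes beside it: going from the gas phase to a conductor-like polarizable continuum model of dichloromethane at B3LYP-D3(BJ)/ma-def2-SVP (with p functions on hydrogen), both on the geometries optimised in a conductor-like polarizable continuum model of water, in electronic energy, lowers the barrier, counted from the reactant at its lowest located minimum, by 3.2 kcal/mol.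

We leave the energies now and go to the geometry, one drawn bond at a time. For the forming bond, the optimised structures have C9-N6 at 1.45 Å at the product end of the path and C9-N6 at 2.15 Å at the transition state. The forecast of 2.05 Å for C9-N6 was 0.10 Å too short, which counts as a hit.

Next comes the bond to the departing oxygen, where the path shows N6-O1 at 1.45 Å at the reactant end of the path and N6-O1 at 2.14 Å at the transition state. The forecast of 1.85 Å for N6-O1 was 0.29 Å too short.

The remaining drawn bond has C9-C3 at 1.54 Å at the reactant end of the path and C9-C3 at 1.79 Å at the transition state.

To ask how far each bond has come we need a scale, and the charges are IAO charges and the bond orders are of Wiberg's kind, in the IAO basis, at B3LYP-D3(BJ)/ma-def2-SVP (with p functions on hydrogen). On the atom that departs with the carboxylate ion, the calculation places a charge of -0.28 e on O1 at the reactant end of the path and a charge of -0.57 e on O1 at the transition state.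

How many stages does the path have? The path has a single stage. Going through the bonds one by one, C9-N6 has made 22% of its change in bond order at the transition state, C9-C3 has made 43% of its change in bond order and N6-O1 has made 71% of its change in bond order. We add one line under them: the three forming and breaking bonds have made 45% of their change in bond order on average, with a synchronicity of 0.72 at the transition state. The guess that bond making and bond breaking would have come equally far does not hold: by bond order, breaking is ahead of making.

Where, then, does the transition state sit between its two ends? The blind forecast that the transition state would be central holds: the transition state is central.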